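What do the drawings of two additions, each bringing two molecules into one, say about the bonds that change, and what does the calculation then find for each of them?

The first reaction is `C[C:2](O)=[O:3].C[CH:4](N)N>>C[C:2](O)([OH:3])[C:4](C)(N)N`. Two bonds form in it and one breaks. C4-C2 forms between the two molecules, and H4-O3 forms too. C4-H4 breaks. C2-O3 drops to a single bond. The second reaction is `C/[N:12]=[N:7]\O.N[CH:9]=[O:5]>>C[N:12]1[O:5][C@@H:9](N)[N:7]1O`. Two bonds form here as well, and none breaks. N7-C9 forms, and N12-O5 forms. C9-O5 drops to a single bond, and N7-N12 drops to a single bond.

Now the molecules of the first reaction. `C[C:2](O)=[O:3]` is acetic acid: C2 bears a methyl group, a hydroxyl group and the doubly bonded oxygen O3. It holds four bonds to hydrogen, three in the methyl group and one in the hydroxyl group. `C[CH:4](N)N` is a diamine with both amino groups on one carbon: C4 bears a methyl group, two amino groups and the hydrogen H4. It holds eight bonds to hydrogen: three in the methyl group, four in the two amino groups, and the one from C4 to H4. In the product `C[C:2](O)([OH:3])[C:4](C)(N)N`, C2 carries its methyl group, the hydroxyl group it had from the start, a second hydroxyl group made of O3 and the former H4, and the carbon C4. C4 keeps its methyl group and its two amino groups and is joined to C2 where H4 stood. A carbon-carbon bond and a second hydroxyl group are there at the end; the carbonyl group and the hydrogen on C4 are gone. The product is an open chain. H4 has changed its partner from carbon to oxygen, and the count of bonds to hydrogen is the same on both sides of the arrow.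

The molecules of the second reaction come next. `C/[N:12]=[N:7]\O` has a nitrogen-nitrogen double bond: N12 bears a methyl group and N7 bears a hydroxyl group. It holds four bonds to hydrogen, three in the methyl group and one in the hydroxyl group. `N[CH:9]=[O:5]` is formamide: C9 bears an amino group, one hydrogen and the doubly bonded oxygen O5. It holds three bonds to hydrogen, two in the amino group and one on C9. In the product `C[N:12]1[O:5][C@@H:9](N)[N:7]1O` the atoms N12, O5, C9 and N7 make up a ring of four, with two nitrogens, one oxygen and one carbon. N12 still bears its methyl group, N7 its hydroxyl group, and C9 its amino group and its hydrogen. Both double bonds of the starting molecules are gone, and a carbon-nitrogen bond and a nitrogen-oxygen bond are there in their place. Every hydrogen stays on the atom that held it at the start.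

Where are the two alike? Each brings in a carbonyl group whose double bond ends as a single bond, each makes two bonds, and in each the reacting atoms form a ring of four atoms at the saddle point. They part in several ways. One partner of the carbonyl group has single bonds throughout and gives up a hydrogen; the other offers a double bond between two nitrogens. One carbonyl oxygen ends bonded to hydrogen, the other to nitrogen. One carbonyl carbon ends bonded to carbon, the other to nitrogen. One product is a chain, the other a ring. Read off the drawings, one or more of the bonds that form or break in the first reaction end at a hydrogen atom, in the second reaction none does; both start from two molecules and end as one.

Each barrier is counted from the separated molecules; all stand at ωB97M-V/def2-TZVP on geometries from B3LYP-D3(BJ)/def2-SVP in the gas phase. Temperature 298.15 K; zero-point and thermal terms from a frequency calculation at B3LYP-D3(BJ)/def2-SVP. For the first reaction, in kcal/mol: 78.6 in electronic energy, 76.0 with zero-point energy, 75.6 as an enthalpy, 88.5 as a free energy (harmonic, 1 atm), 86.9 as a free energy (low modes after Grimme, 1 M). The second reaction's barrier in kcal/mol: electronic energy 74.6; with zero-point energy 75.6; enthalpy 74.6; free energy (harmonic, 1 atm) 88.1; free energy (low modes after Grimme, 1 M) 86.2. From 1 atm to 1 M both free-energy barriers fall by 1.9 kcal/mol at 298.15 K (RT ln 24.46): in each reaction two molecules become one saddle point. What is left of the last step once the standard state is set aside, +0.3 in the first reaction and 0.0 kcal/mol in the second, is the low modes' treatment after Grimme.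

For the addition in which H4 passes from C4 to O3, among the 605 reactions from two molecules with a hydrogen among the atoms whose bonds form or break, whose changing bonds close a ring of four, the zero-point step has a median of -0.1 and its first and last tenth at -1.5 and +1.1 kcal/mol: the first reaction's, -2.6 kcal/mol, lies below the first. The second reaction's zero-point step, +1.0 kcal/mol, lies between the first and the last tenth of the 346 reactions from two molecules with no hydrogen among the atoms whose bonds form or break, whose changing bonds close a ring of four: median +1.3, first and last tenth +0.5 and +2.3 kcal/mol. In the calculation adding zero-point energy moves the first reaction's barrier by -2.6 and the second reaction's by +1.0 kcal/mol: the first reaction's step is the lower by 3.6 kcal/mol. Turning to the bonds to hydrogen counted above, above 2,500 cm-1 the first reaction has twelve modes in the two separate molecules and eleven at the saddle point, the second seven and seven; in both the first count equals the number of bonds to hydrogen atoms. C4-H4 is the bond to hydrogen that breaks, and of the two zero-point steps the modes above 2,500 cm-1 give -4.2 in the first reaction and +0.2 kcal/mol in the second, 4.4 kcal/mol apart, the lower in the first reaction; all other modes together give +1.6 in the first and +0.8 kcal/mol in the second. The zero-point step is the lower where a hydrogen is among the atoms whose bonds form or break, as in 72 of 100 pairs of this kind. The modes above 2,500 cm-1 are the stretches of the bonds to hydrogen; in the first reaction the one such bond that breaks has no stretch of that kind at the saddle point: it has become the motion over the barrier, which carries no zero-point energy: so the first reaction's barrier with zero-point energy falls. Between the hydrogen-transfer addition and the ring closure, the first reaction's barrier is the higher by 4.0 kcal/mol in electronic energy; in free energy (low modes after Grimme, 1 M) no more than 1.0 kcal/mol lies between the two.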